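`[H]/[N:3]=[C:2](\C)[CH:5]([NH:8]C)[CH2:1]C`

On C2 sits a methyl group, and C5 next to it carries one hydrogen, the methylene end C1 of an ethyl group, and the amine nitrogen N8 with its methyl group and H8: that is this step, `[H]/[N:3]=[C:2](\C)[CH:5]([NH:8]C)[CH2:1]C>>C[C:2]([NH2:3])(/[CH:5]=[N:8]/C)[CH2:1]C`. By its class are meant the steps of two public data sets, computed anew, that share its pattern of bonds formed, broken and changed in order between the same elements. The reactant, `[H]/[N:3]=[C:2](\C)[CH:5]([CH2:1]C)[NH:8]C`, is an open-chain neutral molecule with no ring and no formal charge. It holds two nitrogen functions on neighbouring carbons. C2 and N3 share a double bond, which makes this end an imine, and N3 carries a single hydrogen. N8 is an amine nitrogen, joined by a single bond to C5 and bearing H8 as its one hydrogen. C1 carries two hydrogens and the terminal methyl group of the ethyl chain. The bond joining the two neighbouring carbons appears on both sides of the step and stays a single bond. Two bonds form and two break. C1-C5 breaks and C2-C1 forms, which takes the ethyl group from C5 to C2. N8-H8 breaks and N3-H8 forms, which takes H8 from one nitrogen to the other. C5-N8 rises to a double bond and C2-N3 drops to a single bond. At the saddle point the reacting atoms C1, C2, N3, H8, C5 and N8 form a ring of six atoms. New in the product, `C[CH2:1][C:2](C)([NH2:3])/[CH:5]=[N:8]/C`, is a C2 bearing methyl, ethyl and an amino group with two hydrogens on N3, next to a C5 that is now an imine carbon with one hydrogen, double-bonded to the methyl-bearing N8. Counted from the minimum at the reactant end of the path: electronic energies, gas phase, geometries from B3LYP-D3(BJ)/def2-SVP throughout. This step's barrier reads 54.3 kcal/mol at B3LYP/def2-SVP and 54.0 kcal/mol at B3LYP-D3(BJ)/def2-SVP, a move by -0.3 kcal/mol. Its class, 42 steps computed alike, has a median of -0.8 kcal/mol for that change, with eight of ten from -2.1 kcal/mol to +0.1 kcal/mol: this step lies inside that span. What to allow for on a next step of this class computed alike: 1.3 kcal/mol around the barrier at B3LYP/def2-SVP with the class's median added, as in eight of ten or more of these steps. For this step the sum is 53.5 kcal/mol and the barrier at B3LYP-D3(BJ)/def2-SVP 54.0 kcal/mol: 0.5 kcal/mol apart, within the allowance; without the median added the miss is 0.3 kcal/mol; this step is one of the 42 steps counted.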